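Take the methyl member as drawn: `C/[N+:1]([CH2-:9])=[CH:3]/C.N#CC[CH:8]=[CH2:7]>>C[N:1]1[CH2:9][CH2:7][C@@H:8](CC#N)[C@H:3]1C`. C3 carries a methyl group, C9 is a methylene end, and N1 stands between them with a methyl group of its own. In the alkene `[CH2:7]=[CH:8]CC#N`, C7 is the terminal carbon and C8 carries the cyanomethyl group. Two bonds form, C3-C8 and C9-C7, and a five-membered ring closes.

What is the one change? Replace the methyl group on C3 with an acetyl group, and the dipole becomes `[CH2-:9]/[N+:1](C)=[CH:3]\[C:4](C)=O`. Where does the new group sit? Directly on C3, an atom that gains a bond.

What would you expect from the structures alone? The forecaster reasoned that the alkene would be essentially unactivated with its cyano group one saturated carbon away. It thought the filled orbital of the ylide would do the pushing, so any group that stabilised the ylide should raise the barrier. A methyl group on C3 would donate mildly and would leave that orbital high. An acetyl group should pull charge onto its oxygen and stabilise the reactant, and more distortion would be needed to give up that conjugation. The forecaster expected the methyl member to have the lower barrier by a clear gap.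

The setting, unless another is named: electronic energy, ωB97M-V/def2-TZVP//B3LYP-D3(BJ)/def2-SVP, the gas phase, with a barrier measured from the separated molecules. The members are compared by their exo transition states, and the endo ones are left out. The blind forecast that the methyl member would have the lower barrier holds: the barrier in electronic energy above the separated molecules at ωB97M-V/def2-TZVP//B3LYP-D3(BJ)/def2-SVP in the gas phase for the methyl member, -1.0 kcal/mol, is lower than that for the acetyl member, 4.6 kcal/mol. As for the size of the gap, the blind forecast of 4.0 kcal/mol for the gap by which the methyl member would lie below the other, both barriers taken in electronic energy above the separated molecules at ωB97M-V/def2-TZVP//B3LYP-D3(BJ)/def2-SVP in the gas phase, came out 1.6 kcal/mol too small, which counts as a hit. From one member to the other, the barrier in electronic energy above the separated molecules at ωB97M-V/def2-TZVP//B3LYP-D3(BJ)/def2-SVP in the gas phase of the methyl member lies 5.6 kcal/mol below that of the acetyl member.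

What do the two transition states look like? By bond order is meant the Wiberg bond order in the IAO basis, at B3LYP-D3(BJ)/def2-SVP. Where on the path do they sit? The transition state is early in both members.

Start at the atom you changed: how far has C3-C8 come? The share of its change in bond order that C3-C8 has made at the transition state of the acetyl member, 19%, and that at the transition state of the methyl member, 23%, are about the same. Now turn to the other forming bond, C9-C7, at the far end of the dipole. The share of its change in bond order that C9-C7 has made at the transition state of the acetyl member, 39%, is larger than that at the transition state of the methyl member, 25%. Next, compare the two bonds inside each member. C9-C7 is further along than C3-C8 at the transition state of the acetyl member, while at the transition state of the methyl member, C9-C7 and C3-C8 are about equally far along. How evenly do the two bonds change? The synchronicity at the transition state of the acetyl member, 0.66, is smaller than that at the transition state of the methyl member, 0.96.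

Where does each member end up? The reaction energy in electronic energy between the separate, relaxed molecules of the two sides at ωB97M-V/def2-TZVP//B3LYP-D3(BJ)/def2-SVP in the gas phase for the acetyl member, -57.2 kcal/mol, is higher than that for the methyl member, -72.7 kcal/mol.

Back to C9-C7: does its share of change go along with the barrier here?

In this pair the lower barrier in electronic energy above the separated molecules at ωB97M-V/def2-TZVP//B3LYP-D3(BJ)/def2-SVP in the gas phase goes with the smaller share of its change in bond order that C9-C7 has made at the transition state.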